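The benzyl member of this pair is `N#CC[N:3]=[N+:7]=[N-:6].c1ccc(CC[C:8]#[CH:5])cc1>>N#CC[n:3]1[n:7][n:6][c:8](CCc2ccccc2)[cH:5]1`. Its azide carries a cyanomethyl group on N3, and its alkyne carries a hydrogen on C5 and a two-carbon chain ending in a benzene ring on C8. The 3-fluorophenyl member is `N#CC[N:3]=[N+:7]=[N-:6].Fc1cccc(C[C:8]#[CH:5])c1>>N#CC[n:3]1[n:7][n:6][c:8](Cc2cccc(F)c2)[cH:5]1`. It keeps the same azide, and its tether on C8 is a single methylene bearing a benzene ring with a fluorine at the meta position. Between the two members only the group on C8 differs. The change therefore sits on the tether of an atom that gains a bond, and the fluorine stands several bonds away from C8. In both members N3-C5 and N6-C8 form, and the product is a five-membered ring of three nitrogens and two carbons.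

The forecaster reasoned that neither tether was conjugated with the triple bond. It expected the same distortion of azide and alkyne to set the barrier in both members. The forecaster argued that the inductive pull of the fluorinated ring on the alkyne would bring effects that would nearly cancel. It expected the two-carbon chain to let its ring fold back onto the complex, which would add slightly to a barrier counted from that complex. The forecaster concluded that the two barriers would come out about the same and that the gap between them would be slight.

Unless the sentence names something else, read every energy as electronic energy at ωB97M-V/def2-TZVP on geometries from B3LYP-D3(BJ)/def2-SVP in the gas phase and every barrier as measured from the complex of the two partners. The blind forecast that the two barriers would come out about the same does not hold: the barrier in electronic energy above the complex of the two partners at ωB97M-V/def2-TZVP//B3LYP-D3(BJ)/def2-SVP in the gas phase for the 3-fluorophenyl member, 22.4 kcal/mol, is lower than that for the benzyl member, 27.1 kcal/mol. As for the size of the separation, the blind forecast of 0.6 kcal/mol for the gap between the two barriers in electronic energy above the complex of the two partners at ωB97M-V/def2-TZVP//B3LYP-D3(BJ)/def2-SVP in the gas phase came out 4.1 kcal/mol too small. Set side by side in the calculation, the barrier in electronic energy above the complex of the two partners at ωB97M-V/def2-TZVP//B3LYP-D3(BJ)/def2-SVP in the gas phase of the 3-fluorophenyl member lies 4.7 kcal/mol below that of the benzyl member.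

The transition states come next. In the benzyl member the reacting atoms form a ring of five atoms. C8 carries the changed tether, and its new bond to N6 is the one to ask about, with N3-C5 beside it. N3-C5 at the transition state of the benzyl member, 2.20 Å, and N6-C8, 2.18 Å, are about the same, and N3-C5 at the transition state of the 3-fluorophenyl member, 2.22 Å, and N6-C8, 2.19 Å, are about the same. By bond order is meant the Wiberg bond order in the IAO basis, at B3LYP-D3(BJ)/def2-SVP. On that scale, at the transition state of the benzyl member, N3-C5 and N6-C8 are about equally far along, and N6-C8 and N3-C5 are about equally far along at the transition state of the 3-fluorophenyl member. The two members are about the same in the N3-C5 distance, the N6-C8 distance, the share of its change in bond order that N3-C5 has made and the share of its change in bond order that N6-C8 has made, all at the transition state. On the position along the path, the transition state is early in both members. At the product end, the reaction energy in electronic energy between the minima at the two ends of the path at ωB97M-V/def2-TZVP//B3LYP-D3(BJ)/def2-SVP in the gas phase for the benzyl member, -63.8 kcal/mol, is higher than that for the 3-fluorophenyl member, -71.4 kcal/mol. The optimised structures themselves also come with a barrier for the benzyl member of 23.1 kcal/mol in electronic energy above the complex of the two partners at B3LYP-D3(BJ)/def2-SVP in the gas phase. Beside it stands a barrier for the 3-fluorophenyl member of 18.3 kcal/mol in electronic energy above the complex of the two partners at B3LYP-D3(BJ)/def2-SVP in the gas phase.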